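`Cc1ccc(-c2ccc[c:8]([N+:5]#[C-:6])c2)cc1`

The bonds to watch are C8-N5 and C8-C6, in `Cc1ccc(-c2ccc[c:8]([N+:5]#[C-:6])c2)cc1>>Cc1ccc(-c2ccc[c:8]([C:6]#[N:5])c2)cc1`. C8-N5 breaks and C8-C6 forms, and that is the whole bond list for this step. Both bonds sit at one ring carbon, C8, so nothing else needs to be made or cut. I read the left side as an aryl isocyanide and the right side as an aryl nitrile: same atoms, same formula, different connection. On the left, C8 carries the nitrogen N5, and N5 carries the terminal carbon C6. N5 is drawn with a formal plus charge and C6 with a formal minus charge. On the right, C8 carries C6, and N5 is the terminal atom of a cyano group, with neither atom charged as drawn. N5 and C6 stay joined by a triple bond on both sides of the arrow. Read from left to right, the carbon at the outer end of the group ends up bound to the ring, and the nitrogen once bound to the ring ends up at the outer end. One molecule goes in and one comes out, with no reagent on either side of the arrow, so the aryl carbon has to change its partner within the two-atom group. The rest of the molecule stays as drawn. It is a biaryl: two rings of six carbons joined by a single bond. One ring bears a methyl group para to that link. The other ring bears the reacting group meta to that link. For anyone planning to make the nitrile this way, the practical question is how high the pass between these two structures stands.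

No structure was relaxed in a solvent: each number there rests on single points at the gas-phase geometries and is set against the gas phase; energies are electronic, at B3LYP-D3(BJ)/def2-SVP, the barrier counted from the minimum at the reactant end of the path; 0.5 kcal/mol or less counts as about the same. The calculation gives this step a barrier of 42.2 kcal/mol in the gas phase. With the conductor-like model, acetonitrile raises the barrier by 0.1 kcal/mol; toluene raises it by 0.1 kcal/mol: both count as about the same as in the gas phase. With SMD, acetonitrile lowers the barrier by 0.6 kcal/mol; toluene lowers it by 0.4 kcal/mol: the second counts as about the same as in the gas phase. Between the conductor-like model and SMD the barrier differs most for acetonitrile: by 0.7 kcal/mol, SMD's being the lower. The charges are IAO charges. As drawn, the labelled atoms are the ring carbon C8, the nitrogen N5 and the carbon C6 of the two-atom group, and at them C8-N5 breaks and C8-C6 forms. The labelled atoms bear about as much charge, whatever its sign, at the transition state as at the reactant end of the path. Take 100 steps computed alike whose labelled atoms bear about as much charge, signs aside, at the transition state: acetonitrile in the conductor-like model lowers the barrier in 51 of them, leaves it about the same in 33 and raises it in 16; this step is among the 33 with about the same barrier; in SMD acetonitrile lowers this step's barrier.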